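Read from the structures as drawn, the reaction `CC(=O)OC[C@H:1](C(C)C)[C:6](=O)[CH:7]=[N+:5]=[N-:3]>>CC(=O)OC[C@H:1](C(C)C)[CH:7]=[C:6]=O.[N:5]#[N:3]` carries a ketone carbonyl group at C6, a diazo group at C7 and a branched carbon at C1. The step drawn here, read from left to right, is a Wolff rearrangement. The reactant `CC(=O)OC[C@@H:1]([C:6](=O)[CH:7]=[N+:5]=[N-:3])C(C)C` is a diazo ketone with a single stereocentre, C1. C1 bears one hydrogen, an isopropyl group and an acetoxymethyl group, and it is joined to C6. The ester group of that substituent lies one methylene carbon away from C1, and its oxygen is bonded to that methylene carbon. C6 bears the carbonyl oxygen and is joined to both C1 and C7. C7 bears one hydrogen and the diazo nitrogen N5. In the diazo group, N5 carries the formal positive charge and the terminal atom N3 carries the formal negative charge. The three carbons C1, C6 and C7 form a chain with C6 in the middle, and the reacting atoms are these three carbons with N5 and N3.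

One molecule goes in and two come out. The C7-N5 bond breaks, and N5 departs with N3 as the neutral dinitrogen molecule `[N:5]#[N:3]`, in which the N5-N3 bond has risen to a triple bond. In the same step the C1-C6 bond breaks and the C1-C7 bond forms, so C1 passes with its hydrogen and its two carbon substituents from C6 to C7. One bond thus forms and two break. The C6-C7 bond rises to a double bond. The organic product is the ketene `CC(=O)OC[C@@H:1]([CH:7]=[C:6]=O)C(C)C`, in which C6 has only two neighbours, C7 and the oxygen, with a double bond to each. C7 now bears C1, its hydrogen and C6, and it stands in the middle of the chain of three carbons in place of C6. The isopropyl group and the acetoxymethyl group are drawn unchanged on C1 on both sides of the arrow, and both products are drawn without formal charges.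

A bond's progress is the share made of its change in Wiberg bond order from end to end of the path; the energies, electronic, in the gas phase, at B3LYP-D3(BJ)/def2-SVP, count from the minimum at the reactant end of the path. The step has a barrier of 42.9 kcal/mol and a reaction energy of -22.1 kcal/mol. The saddle point in numbers: C1-C7 2.21 Å (bond order 0.17), C1-C6 1.59 Å (bond order 0.81) and C7-N5 2.17 Å (bond order 0.23). The 90 steps of its class, computed alike, have a median of 40% for how far the three forming and breaking bonds have come at the saddle point, and eight of ten lie between 39% and 41%; here it is 38% on the mean: this step lies at the lower edge of that span, within a point of its end. Cut in two at their median reaction energy, -23.2 kcal/mol, these steps stand so: the more downhill half has its saddle points at a median of 40%, the other half at 40%: within a point of each other: in this class the two halves do not part; this step is of the less downhill half. Three classes computed alike, in the order of their median reaction energies, each with that median and with the median of how far the bonds have come at its saddle points: a 1,3-dipolar cycloaddition of a nitrile sulfide to an alkyne, 205 steps: -75.4 kcal/mol, 18%; this step's class, 90 steps: -23.2 kcal/mol, 40%; a cheletropic loss of carbon monoxide from a cyclic ketone to a diene, 333 steps: +28.4 kcal/mol, 58%. Eight of ten or more of the steps of this step's class keep within one point of its median; allow for as much on a next step of the class. With the geometries unchanged, a better level, ωB97M-V/def2-TZVP, gives this step a barrier of 33.0 kcal/mol and a reaction energy of -32.8 kcal/mol. At ωB97M-V/def2-TZVP the median reaction energy for this step's class would be about -33 kcal/mol in place of -23.2 kcal/mol. At ωB97M-V/def2-TZVP the median reaction energy for the 1,3-dipolar cycloaddition of a nitrile sulfide to an alkyne would be about -83 kcal/mol in place of -75.4 kcal/mol.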